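Notes to self on the phenyl diazo compound plus methylcyclopropene problem. Start with what sits where. In `c1ccc([CH:3]=[N+:5]=[N-:9])cc1` the carbon C3 bears the phenyl group and one hydrogen, N5 is the middle nitrogen with the formal positive charge, and N9 is the terminal nitrogen with the formal negative charge. In `C[C:6]1=[CH:8]C1` the ring double bond joins C6 and C8. C6 bears the methyl group, C8 bears a hydrogen, and one methylene group completes the three-membered ring.

The fork has two levels. On path 2 and path 1 the new bonds are C3-C6 and N9-C8, giving `C[C@:6]12C[C@H:8]1[N:9]=[N:5][C@@H:3]2c1ccccc1` and `C[C@:6]12C[C@H:8]1[N:9]=[N:5][C@H:3]2c1ccccc1`. On path 4 and path 3 the new bonds are C3-C8 and N9-C6, giving `C[C@@:6]12C[C@@H:8]1[C@H:3](c1ccccc1)[N:5]=[N:9]2` and `C[C@@:6]12C[C@@H:8]1[C@@H:3](c1ccccc1)[N:5]=[N:9]2`. Within each pair the products differ only in the configuration at the phenyl-bearing carbon C3. Every product has a new five-membered ring fused to the cyclopropane.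

What would one expect from the drawings alone? The forecaster reasoned that the phenyl-bearing end of the dipole should prefer the alkene carbon that carries only hydrogen, and that the small terminal nitrogen should go to the methyl-bearing carbon. It reasoned that this pairing would also suit the polarity of both partners, so paths 3 and 4 should have the smaller barriers. Within that pair the forecaster judged that path 3 would keep the phenyl group away from the methylene bridge and should come before path 4. For the other pair the forecaster thought that path 2 would put phenyl and methyl on the same side at the forming bond, and it judged that contact to be worse than phenyl over the methylene on path 1.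

Convention for everything below: energies are given in electronic energy at ωB97M-V/def2-TZVP//B3LYP-D3(BJ)/def2-SVP in the gas phase, unless something else is named, and a barrier is counted from the separated molecules. On the ranking, the blind forecast that the barriers would rise in the order path 3, path 4, path 1 and path 2 stays open: the calculation does not settle it: in rising order of the barrier in electronic energy above the separated molecules at ωB97M-V/def2-TZVP//B3LYP-D3(BJ)/def2-SVP in the gas phase: path 3, 11.1 kcal/mol, and path 2, 11.3 kcal/mol, and path 4, 11.3 kcal/mol, and path 1, 11.6 kcal/mol, about the same.

Now each saddle point in turn; in every case the reacting atoms form a ring of five atoms. For the bond-order shares, the bond orders are of Wiberg's kind, in the IAO basis, at B3LYP-D3(BJ)/def2-SVP. The optimised structure for path 2 has C3-C6 at 2.34 Å and N9-C8 at 2.30 Å at the transition state of path 2. There C3-C6 has made 27% of its change in bond order, and N9-C8 has made 25% of its change in bond order. In the calculation's reading, C3-C6 and N9-C8 are about equally far along at the transition state of path 2.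

Path 1 shows C3-C6 at 2.34 Å and N9-C8 at 2.31 Å at the transition state of path 1. Here C3-C6 has made 26% of its change in bond order, and N9-C8 has made 25% of its change in bond order. Again C3-C6 and N9-C8 are about equally far along at the transition state of path 1.

Switching the regiochemistry, path 4 shows C3-C8 at 2.32 Å and N9-C6 at 2.35 Å at the transition state of path 4. For this one C3-C8 has made 27% of its change in bond order, and N9-C6 has made 23% of its change in bond order. Computed verdict: at the transition state of path 4, C3-C8 and N9-C6 are about equally far along.

Path 3 comes with C3-C8 at 2.30 Å and N9-C6 at 2.35 Å at the transition state of path 3. At that point C3-C8 has made 27% of its change in bond order, and N9-C6 has made 23% of its change in bond order.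

Position along the coordinate: the transition state is early in all four paths.

Reaction energies, one per regiochemistry, for the record. Path 2 has a reaction energy of -59.7 kcal/mol in electronic energy between the separate, relaxed molecules of the two sides at ωB97M-V/def2-TZVP//B3LYP-D3(BJ)/def2-SVP in the gas phase on path 2. Path 3 has a reaction energy of -61.2 kcal/mol in electronic energy between the separate, relaxed molecules of the two sides at ωB97M-V/def2-TZVP//B3LYP-D3(BJ)/def2-SVP in the gas phase on path 3.

Back to the barriers for the spread. The four values span a range of 0.5 kcal/mol between the lowest and the highest value of the barrier in electronic energy above the separated molecules at ωB97M-V/def2-TZVP//B3LYP-D3(BJ)/def2-SVP in the gas phase in the series. For the widest pair, the barrier in electronic energy above the separated molecules at ωB97M-V/def2-TZVP//B3LYP-D3(BJ)/def2-SVP in the gas phase of path 1 and that of path 3 lie 0.5 kcal/mol apart, which counts as about the same. For the two that matter when asking for a front runner, the barrier in electronic energy above the separated molecules at ωB97M-V/def2-TZVP//B3LYP-D3(BJ)/def2-SVP in the gas phase of path 2 and that of path 3 lie 0.2 kcal/mol apart, which counts as about the same. Bottom line from the calculation: path 3 and path 2 lie too close to name a winner.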